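The reactant `[H]/N=[N:2]/[C:5](=N\[H])[O:1][CH2:4]O` gathers four reacting atoms in a short chain. C5 carries an imine nitrogen with its hydrogen, the azo nitrogen N2 and the oxygen O1. O1 is bonded on its other side to the methylene carbon C4, and C4 bears a hydroxyl group. N2 is doubly bonded to a second nitrogen that carries a hydrogen. The products are `[H]/N=[N:2]/[CH2:4]O` and `N=[C:5]=[O:1]`. Set side by side, the drawings show what has to change: C4-N2 forms, C4-O1 breaks and C5-N2 breaks. As drawn, C5-O1 rises to a double bond. N2, C5, O1 and C4 make up a ring of four atoms at the saddle point.

What would one expect of such a step from the structures alone? The forecaster reasoned that a four-centre shift forces poor orbital overlap, so that the barrier should be costly. It thought that the hydroxyl group on C4 could feed lone-pair density into that carbon as the bond to oxygen stretches. The forecaster argued that the imine nitrogen on C5 would stabilise the emerging product fragment and that the loss of a neutral fragment should be favourable. It reasoned that the lone pair on N2 could reach C4 across the ring. The forecaster concluded that these features should soften the cost of the shift. On the geometry, the forecaster held that this stabilisation would reward a loosening of C5-N2, so that this bond should be stretched past its reactant value. It expected the new bond from carbon to nitrogen to remain long, since the ring was thought to keep N2 and C4 apart. The forecaster inferred that C5-N2 would be further along than C4-N2.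

How long are the three bonds at the saddle point? The calculation gives 2.32 Å for C4-N2 and 2.24 Å for C4-O1 and 1.51 Å for C5-N2 at the transition state. For the forming bond, the forecast of 2.05 Å for C4-N2 came out 0.27 Å too short. For the bond between the azo nitrogen and C5, the forecast of 1.85 Å for C5-N2 came out 0.34 Å too long.

How far has each bond come? A word on definitions is needed here: the charges are IAO charges and the bond orders are of Wiberg's kind, in the IAO basis, at B3LYP-D3(BJ)/def2-SVP on the data set's geometries. By this measure C4-O1 has made 68% of its change in bond order at the transition state, whereas C4-N2 has made 26% of its change in bond order and C5-N2 has made 19% of its change in bond order. The calculation finds that C4-O1 is further along than C4-N2 at the transition state, and likewise C4-O1 is further along than C5-N2 at the transition state. The bond orders themselves put it this way: the bond order of C5-N2 at the transition state, 0.83, is larger than that of C4-O1, 0.29. The fourth ring bond shows a bond order of 1.32 for C5-O1 at the transition state. On the comparison of the two bonds at N2: the blind forecast that C5-N2 would be further along than C4-N2 at the transition state is one that the numbers lean against: they put C4-N2 ahead, though not by enough on every measure for a firm call. The calculation further yields a synchronicity of 0.60 at the transition state, and on average the three forming and breaking bonds stand at 38% of their change in bond order at the transition state. On where the saddle point stands between the two sides, the saddle point is early.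

How is the charge spread around the ring while C4 is held at these distances from both neighbours? The calculation gives C4 with a charge of 0.08 e at the transition state and O1 with a charge of -0.50 e. Its other two ring atoms are C5 with a charge of 0.43 e and N2 with a charge of -0.09 e.

Only now comes the question of height. For all energies, the level is B3LYP-D3/TZVP in the gas phase and the energies are given in electronic energy, unless something else is named; a barrier is counted from the reactant as the data set optimised it on its own. The energies are the RGD1 data set's own, at B3LYP-D3/TZVP; the set assigned the saddle point to this reaction with a trained classifier and reports no path followed from it at a DFT level; bond orders and charges are ours, at B3LYP-D3(BJ)/def2-SVP on the data set's geometries. The calculation gives a barrier of 48.4 kcal/mol in electronic energy at B3LYP-D3/TZVP in the gas phase (above the reactant as the data set optimised it on its own). Against this number, the blind forecast of 38.0 kcal/mol for the barrier in electronic energy at B3LYP-D3/TZVP in the gas phase (above the reactant as the data set optimised it on its own) came out 10.4 kcal/mol too low. For the two sides, the calculation gives a reaction energy of -9.7 kcal/mol in electronic energy at B3LYP-D3/TZVP in the gas phase (between the molecules of the two sides, each as the data set optimised it on its own). For the back reaction the calculation gives a 58.1 kcal/mol reverse barrier in electronic energy at B3LYP-D3/TZVP in the gas phase (above the separate products, each as the data set optimised it on its own).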